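`C/C(C1CCC1)=[C:9]1/[CH2:4][C:5](=O)[O:1]1`

Bonds to break and bonds to build up, C4-C9, C5-O1, C4-C5 and O1-C9, all read off this drawing: `C/C(C1CCC1)=[C:9]1/[CH2:4][C:5](=O)[O:1]1>>CC(C1CCC1)=[C:9]=[O:1].O=[C:5]=[CH2:4]`. The step drawn here, read from left to right, is a [2+2] cycloreversion of a 4-alkylidene beta-lactone to two ketenes.

The reactant is `C/C(=[C:9]1/[CH2:4][C:5](=O)[O:1]1)C1CCC1`, and its core is a four-membered ring of C9, C4, C5 and O1. Going round that ring: O1 is the ring oxygen, bonded to both C5 and C9. C5 is the lactone carbonyl carbon and carries an exocyclic oxygen through a double bond. C4 is a methylene carbon between C5 and C9, with its two hydrogens and no other substituent. C9 is the alkylidene carbon, bonded to O1 and C4 and double-bonded to a carbon outside the ring. That outside carbon bears a methyl group and a cyclobutyl group, and neither group has a labelled atom. The cyclobutyl group is a second four-membered ring, a saturated one, and none of its bonds changes in this step.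

Two ring bonds break: C4-C9, a carbon-carbon bond, and C5-O1, a carbon-oxygen bond. They are opposite edges of the lactone ring. The other two edges, C4-C5 and O1-C9, each rise to a double bond. No bond forms between atoms that start apart.

What is new at the end: the lactone ring is gone and there are two molecules, `CC(=[C:9]=[O:1])C1CCC1` and `[CH2:4]=[C:5]=O`. In the substituted one, C9 bears a double bond to O1 beside its double bond to the carbon with the methyl and cyclobutyl groups. In the other, the methylene carbon C4 is double-bonded to C5, which still bears its exocyclic oxygen.

In this class one molecule passes through the saddle point; level, geometries and harmonic frequencies: B3LYP-D3(BJ)/def2-SVP; an ideal gas, 298.15 K, 1 atm; barriers count from the reactant at its lowest located minimum. From electronic to Gibbs free energy a barrier adds three changes: zero-point energy, thermal enthalpy, and entropy times minus the temperature. The barrier goes from 51.5 kcal/mol in electronic energy to 47.9 kcal/mol in free energy: by -3.6 kcal/mol. By itself the entropy term is -0.9 kcal/mol: on one molecule's way to the saddle point, translation and nearly all rotation stay as they were. Four in five of 55 counted reactions of the class show a correction from -3.7 kcal/mol to -2.8 kcal/mol, median -3.2 kcal/mol; here it lies inside that range. Taking 3.2 kcal/mol off the electronic barrier of each of these reactions gave the one in free energy to within 0.5 kcal/mol in at least four cases in five: the margin to keep. For this reaction the median correction gives 48.3 kcal/mol, the computed barrier 47.9 kcal/mol: a gap of 0.4 kcal/mol, inside the margin.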